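`CO[c:9]1[cH:1][cH:3]o[cH:4]1.CNC(=O)[CH:5]=[CH2:8]>>CNC(=O)[C@H:5]1[C@H:3]2O[C@H:4]([C:9](OC)=[CH:1]2)[CH2:8]1`

`CO[c:9]1[cH:1][cH:3]o[cH:4]1.O=C[CH:5]=[CH2:8]>>CO[C:9]1=[CH:1][C@H:3]2O[C@@H:4]1[CH2:8][C@@H:5]2C=O`

The two reactions drawn here belong to one class: read from left to right, each is a Diels-Alder reaction.

The single change between the two structures is the group on C5 of the alkene partner: a methylcarbamoyl group, an amide carbonyl bearing a methylamino nitrogen, in the methylcarbamoyl member, and a formyl group, an aldehyde carbonyl, in the formyl member. That group sits directly on a reacting atom: C5 is itself an atom that gains a bond. The other alkene carbon, C8, is an unsubstituted methylene end. The diene partner is the same in both reactions: a furan ring with a methoxy group on C9. Its ring runs from C9 through C1, C3, the ring oxygen and C4 back to C9, and the two carbons bonded to the ring oxygen, C3 and C4, are the ends of the diene. In each reaction two bonds form, C3-C5 and C4-C8, and no bond breaks. C3-C1, C9-C4 and C5-C8 drop to single bonds, and C1-C9 rises to a double bond. Each product is a bicycle: a six-membered carbon ring of C3, C1, C9, C4, C8 and C5, bridged across C3 and C4 by the furan oxygen. The methoxy group stays on C9, and the changed group stays on C5.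

Both members' barriers are counted from the separated molecules; each structure is optimised at B3LYP-D3(BJ)/def2-SVP, and the harmonic frequencies are computed on it at the same level; a gap is called only where it is larger than 1.0 kcal/mol; every barrier below is computed at B3LYP-D3(BJ)/def2-SVP in the gas phase; 298.15 K and 1 atm, ideal gas, are the conditions of the free energies; from two separated molecules a barrier in free energy also counts the free motion that is lost when the two move as one at the saddle point, which the electronic energy leaves out. Each member's transition state is the exo one; the endo paths are not compared here.

The barriers in electronic energy are 13.6 kcal/mol for the methylcarbamoyl member and 10.6 kcal/mol for the formyl member: the two lie 3.0 kcal/mol apart, and the formyl member has the lower barrier.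

The methylcarbamoyl member's barrier stands at 27.8 kcal/mol and the formyl member's at 25.0 kcal/mol in free energy: the formyl member has the lower one, by 2.8 kcal/mol.

From electronic energy to free energy the methylcarbamoyl member's barrier moves by +14.2 kcal/mol and the formyl member's by +14.4 kcal/mol; the formyl member's barrier less the methylcarbamoyl member's makes a gap of -3.0 kcal/mol before the change and of -2.8 kcal/mol after, a move of 0.2 kcal/mol.

For the 3,505 pairs counted in this class, which 3,749 reactions make up, the sizes of the moves have these medians: 15.0 kcal/mol for a barrier, 0.3 kcal/mol for a gap; for eight of ten gaps the move is 0.7 kcal/mol or less; among the 2,051 pairs with a called gap in electronic energy the order is the same in free energy for 1,832, the other way round for 1 and too close to call for 218; the count holds this pair too.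

When a further pair of the class is taken up, the gap in electronic energy carries over to free energy as it is, within 0.7 kcal/mol in eight cases of ten; against a gap's 0.3 kcal/mol, a barrier's own median move is 15.0 kcal/mol: twice as much or more; these numbers leave aside how near the harmonic treatment comes to the truth.

Here the gap moves by 0.2 kcal/mol and so lies within the 0.7 kcal/mol that eight of ten keep; and the order stands: the lower barrier is the formyl member's in electronic energy and in free energy.

How often such an estimate holds was counted on some computed cases of the class; for further cases it may hold less often.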